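`[CH2:5]=[O+:4][O-:3].c1csc([CH:9]=[CH2:6])c1>>c1csc([CH:9]2[CH2:5][O:4][O:3][CH2:6]2)c1`

`[CH2:5]=[O+:4][O-:3].COc1cccc([CH:9]=[CH2:6])c1>>COc1cccc([CH:9]2[CH2:5][O:4][O:3][CH2:6]2)c1`

The pair shown is made of two reactions of a single class: each time, from left to right as drawn, a 1,3-dipolar cycloaddition of a carbonyl oxide to an alkene.

The single change between the two structures is the group on C9: a 2-thienyl group in the 2-thienyl member, a 3-methoxyphenyl group in the 3-methoxyphenyl member. The left-hand side of each reaction holds two separate molecules. One is the carbonyl oxide, in which the methylene carbon C5 is doubly bonded to the central oxygen O4, with a formal positive charge on O4 and a formal negative charge on the terminal oxygen O3. The other is the alkene, whose double bond joins C9 to the terminal methylene carbon C6. The right-hand side of each reaction holds one molecule with no formal charges and a five-membered ring running C9, C5, O4, O3, C6 and back to C9. Two bonds form, C5-C9 and O3-C6. C5-O4 drops to a single bond. C9-C6 drops to a single bond. On both sides the changed group is attached directly to C9, an atom whose bonds change: on the left as a substituent of the alkene, on the right as a substituent of the five-membered ring. Within the group, the sulfur of the 2-thienyl member is next to the ring carbon bound to C9. The methoxy group of the 3-methoxyphenyl member is further off, with one ring carbon between the ring carbon that bears it and the ring carbon bound to C9.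

What is compared throughout is the electronic reaction energy in the gas phase; right-hand side less left-hand side, taken between the separate, relaxed molecules of the two sides: that is either member's reaction energy; structures are not part of the comparison: reactants and products are those optimised at B3LYP-D3(BJ)/def2-SVP for both levels; two reaction energies within 1.0 kcal/mol of each other are too close to call; otherwise the more negative one is named as the lower.

For the reaction energy at M06-2X/def2-TZVP the calculation returns -67.5 kcal/mol for the 2-thienyl member and -69.4 kcal/mol for the 3-methoxyphenyl member; the difference comes to 1.9 kcal/mol, and the lower value belongs to the 3-methoxyphenyl member.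

The 2-thienyl member has a reaction energy of -67.7 kcal/mol at ωB97M-V/def2-TZVP, the 3-methoxyphenyl member one of -69.5 kcal/mol; the difference comes to 1.8 kcal/mol, and the lower value belongs to the 3-methoxyphenyl member.

Run the 3-methoxyphenyl member's reaction forwards and the 2-thienyl member's backwards, on paper: the energy of that exchange is the 3-methoxyphenyl member's reaction energy less the 2-thienyl member's.

On going from M06-2X/def2-TZVP to ωB97M-V/def2-TZVP the reaction energy of the 2-thienyl member shifts by -0.2 kcal/mol, the one of the 3-methoxyphenyl member by -0.1 kcal/mol; the difference was -1.9 kcal/mol and becomes -1.8 kcal/mol: a change of 0.1 kcal/mol.

For this class the count runs over 196 pairs, which draw on 175 reactions: this change of level shifts a reaction energy by 0.3 kcal/mol and the difference within a pair by 0.3 kcal/mol, median sizes; in eight pairs out of ten the difference changes by at most 0.5 kcal/mol; a lower member can be named at M06-2X/def2-TZVP in 128 pairs: at ωB97M-V/def2-TZVP the same member is lower in 121, the other in none, and the call is too close in 7; this pair was itself counted for the class.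

On a further pair from this class, take the difference at ωB97M-V/def2-TZVP to be its value at M06-2X/def2-TZVP: within 0.5 kcal/mol of that value eight times out of ten; of the 128 ranked pairs the ranking survives in 121; in this class one reaction energy alone shifts no more than a difference changes: 0.3 kcal/mol against 0.3 kcal/mol in the median; what is measured is the change of level, not the error of either level.

Held against that rule, this pair's difference changes by 0.1 kcal/mol, within the rule's 0.5 kcal/mol; the 3-methoxyphenyl member stays the lower member, at M06-2X/def2-TZVP and at ωB97M-V/def2-TZVP.

How often such an estimate holds was counted on some computed cases of the class; for further cases it may hold less often.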